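We begin at the reactant end of the path, with the molecule as drawn on the left of the arrow and everything on the right still to be reached: `C[C@:9]1(c2cccc(C#N)c2)[CH:5]=[CH:2][O:4]1>>C/[C:9](c1cccc(C#N)c1)=[CH:5]/[CH:2]=[O:4]`. On the board we have a four-membered ring with one oxygen and three carbons. Let us walk round it. O4 is bonded to C2 and to C9. C2 and C5 each carry one hydrogen and share the double bond of the ring. C9 is the saturated ring carbon, the stereocentre of the molecule, and it carries a methyl group and a phenyl ring with a cyano group in the meta position. On the right of the arrow the ring is gone: we read an open chain running O4, C2, C5, C9, with the methyl group and the cyano-bearing phenyl ring still on C9.

Now we compare the two sides bond by bond. O4-C9 breaks. O4-C2 rises to a double bond. C5-C9 rises to a double bond. C2-C5 drops to a single bond. Each bond of the ring stands on this list.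

The step drawn here, read from left to right, is a four-electron ring opening of a 2H-oxete.

We write what is open on the board. How high does the energy go between the reactant end and the saddle point? Where along the stretch in which the bonds change does the transition state lie? How many stages does the path have? And at what place does O4-C9 pass the middle of its change?

We fix our terms for the walk. Barriers are counted from the minimum at the reactant end of the path; unless something else is named they are given in electronic energy, in the gas phase, at B3LYP-D3(BJ)/def2-SVP. For the bonds, the bond orders are of Wiberg's kind, in the IAO basis.

The bond to keep our eye on is O4-C9, the one that breaks. We stop at a place on the way up and read its length and its order beside the energy. In the calculation, at 48% of the stretch of the path in which the bonds change the electronic energy at B3LYP-D3(BJ)/def2-SVP in the gas phase is 19.7 kcal/mol above the minimum at the reactant end of the path, with O4-C9 at 1.91 Å (bond order 0.61).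

Next we look for the middle of that bond's change. O4-C9 reaches half of its change at 62% of the stretch of the path in which the bonds change.

Now to the top of the path. Where does the saddle point stand? The transition state comes at 67% of that stretch. Judged by how far the bond changes have come, the transition state is central. The climb to it comes out as a 22.3 kcal/mol barrier in electronic energy above the minimum at the reactant end of the path at B3LYP-D3(BJ)/def2-SVP in the gas phase. Beside it stands a 26.7 kcal/mol barrier in electronic energy above the minimum at the reactant end of the path at ωB97M-V/def2-TZVP//B3LYP-D3(BJ)/def2-SVP in the gas phase. And the number of stages? The path has a single stage.

We walk on toward the right-hand side of the arrow. O4-C9 is again the bond to read, and the energy beside it. At 97% of the stretch of the path in which the bonds change the electronic energy at B3LYP-D3(BJ)/def2-SVP in the gas phase is 15.3 kcal/mol above the minimum at the reactant end of the path, with O4-C9 at 2.29 Å (bond order 0.13). At 97% of that stretch the path is not yet at its end: the energy there lies 41.1 kcal/mol above the minimum at the product end of the path. The calculation gives a -25.8 kcal/mol reaction energy in electronic energy between the minima at the two ends of the path at B3LYP-D3(BJ)/def2-SVP in the gas phase.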